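`CS[C:4](=[S:1])[O:5][C:6](C)(CC(F)(F)F)[CH3:3]>>CS[C:4]([SH:1])=[O:5].C[C:6](CC(F)(F)F)=[CH2:3]`

`CS[C:4](=[S:1])[O:5][C:6](C)(CC(=O)C(F)(F)F)[CH3:3]>>CS[C:4]([SH:1])=[O:5].C[C:6](CC(=O)C(F)(F)F)=[CH2:3]`

Each of the two reactions drawn here, read from left to right, is a Chugaev elimination.

The trifluoromethyl member and the trifluoroacetyl member share one reacting core: a xanthate ester in which the thiocarbonyl carbon C4 bears the double-bonded sulfur S1, a methylthio group and the oxygen O5. O5 is joined to the tertiary carbon C6, which carries two methyl groups and a methylene group. One of these methyl groups, C3, supplies the hydrogen H3. In both reactions H3-S1 forms, while H3-C3 and C6-O5 break. The reacting atoms S1, C4, O5, C6, C3 and H3 form a ring of six atoms at the transition state. C3-C6 rises to a double bond, O5-C4 rises to a double bond, and C4-S1 drops to a single bond.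

The one group that is changed stands on the methylene carbon attached to C6. In the trifluoromethyl member this carbon bears a trifluoromethyl group; in the trifluoroacetyl member it bears a trifluoroacetyl group, attached through its carbonyl carbon. The methylene carbon lies between this group and C6, and the group stands neither on a reacting atom nor next to one.

Each reaction gives two products. One is common to both: a dithiocarbonate in which C4 carries the methylthio group, the thiol sulfur S1 and the carbonyl oxygen O5. The other is an alkene with a terminal methylene C3 double-bonded to C6, and C6 keeps its other methyl group and the methylene carbon with the changed group.

Either member's barrier starts from the reactant at its lowest located minimum; gaps of 1.0 kcal/mol or less are left uncalled; all barriers here are electronic energies from one level, B3LYP-D3(BJ)/def2-SVP; one set of geometries, from the gas phase, serves both media.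

The trifluoromethyl member's barrier stands at 30.3 kcal/mol and the trifluoroacetyl member's at 28.4 kcal/mol in the gas phase: the two lie 1.9 kcal/mol apart, and the trifluoroacetyl member has the lower barrier.

The barriers in a conductor-like polarizable continuum model of acetonitrile are 27.3 kcal/mol for the trifluoromethyl member and 24.4 kcal/mol for the trifluoroacetyl member; the gap is 2.9 kcal/mol, and the lower barrier is the trifluoroacetyl member's.

With the change of medium the trifluoromethyl member's barrier moves by -3.0 kcal/mol and the trifluoroacetyl member's by -4.0 kcal/mol; the trifluoroacetyl member's barrier less the trifluoromethyl member's makes a gap of -1.9 kcal/mol before the change and of -2.9 kcal/mol after, a move of 1.0 kcal/mol.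

Across 119 counted pairs of 134 reactions in this class, a gap moves by 0.6 kcal/mol in the median where a barrier moves by 1.5 kcal/mol (sizes alone), and by 1.4 kcal/mol or less in eight pairs of ten; 86 of the pairs have a gap that is called in the gas phase: in the conductor-like model of acetonitrile the order is kept in 74 of these, turned round in none and too close to call in 12; the class's count takes in this pair too.

If a further pair of this class is in question, carry the gap over from the gas phase to the conductor-like model of acetonitrile unchanged and allow 1.4 kcal/mol, which covers eight cases of ten; the barriers themselves move at least twice as far: 1.5 kcal/mol in the median against 0.6 kcal/mol; what is counted is what the change of medium does to a pair's gap, not the error of the continuum model.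

Here the gap moves by 1.0 kcal/mol, which is within the allowance of 1.4 kcal/mol; the order of the two holds, with the trifluoroacetyl member the lower in the gas phase as in the conductor-like model of acetonitrile.

How often such an estimate holds was counted on some computed cases of the class; for further cases it may hold less often.

The gas-phase barriers are better taken from ωB97M-V/def2-TZVP, which on the same geometries gives 36.0 kcal/mol for the trifluoromethyl member and 36.7 kcal/mol for the trifluoroacetyl member. By those values the two barriers are too close to rank. In acetonitrile, by the same solvent shifts as above, they become 33.0 kcal/mol for the trifluoromethyl member and 32.7 kcal/mol for the trifluoroacetyl member, so there the two barriers are too close to rank.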